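`CN(C)C(=O)[CH:4]=[N+:2]=[N-:9].C1COC([C:1]#[CH:8])O1`

Two bonds have to be made, C4-C1 and N9-C8, and the reaction as drawn is `CN(C)C(=O)[CH:4]=[N+:2]=[N-:9].C1COC([C:1]#[CH:8])O1>>CN(C)C(=O)[C@@H:4]1[N:2]=[N:9][CH:8]=[C:1]1C1OCCO1`. The step drawn here, read from left to right, is a 1,3-dipolar cycloaddition of a diazo compound to an alkyne.

Start with the diazo compound, `CN(C)C(=O)[CH:4]=[N+:2]=[N-:9]`. C4 carries one hydrogen and the dimethylamide group, and it is double-bonded to N2, which has the formal plus charge. N9, at the end of the chain, has the formal minus charge. In the alkyne, `[CH:8]#[C:1]C1OCCO1`, C1 and C8 are joined by the triple bond. C8 carries a hydrogen, and C1 carries the acetal ring with its two oxygens.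

Now the other side of the arrow, `CN(C)C(=O)[C@@H:4]1[N:2]=[N:9][CH:8]=[C:1]1C1OCCO1`. The new ring runs through C4, N2, N9, C8 and C1. C4-N2 drops to a single bond, and C1-C8 goes from triple to double. N2 and N9 are drawn doubly bonded on both sides of the arrow. C4 keeps its hydrogen and the dimethylamide group, C8 keeps its hydrogen, and C1 keeps the acetal ring. The drawing says which atoms end up joined; the height of the climb and the place of the transition state on it have to come from the calculation.

What follows is electronic energy at B3LYP-D3(BJ)/def2-SVP in the gas phase, with each barrier counted from the complex of the two partners, wherever nothing else is named. Also, bond orders are Wiberg bond orders in the IAO basis.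

Look at the pairs C4 and C1, N9 and C8. 2% of the way along the stretch of the path in which the bonds change, the electronic energy at B3LYP-D3(BJ)/def2-SVP in the gas phase lies 11.1 kcal/mol above the complex of the two partners; C4-C1 measures 2.64 Å (bond order 0.06), N9-C8 measures 2.55 Å (0.06).

Where on this stretch does the transition state lie? 35% of the stretch of the path in which the bonds change lies before the transition state.

How far have the bond changes come at that point? Judged by how far the bond changes have come at the transition state, 28% on average (under 40% early, over 60% late), the transition state is early; the per cent of the stretch says where it lies on the way, which is another measure.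

How high does the path stand there? The calculation arrives at a barrier that comes to 20.0 kcal/mol in electronic energy above the complex of the two partners at B3LYP-D3(BJ)/def2-SVP in the gas phase. Beside it stands a barrier that comes to 22.9 kcal/mol in electronic energy above the complex of the two partners at ωB97M-V/def2-TZVP//B3LYP-D3(BJ)/def2-SVP in the gas phase.

The path runs in one stage.

Back to C4-C1 and N9-C8, the two bonds being made. 74% of the way along the stretch of the path in which the bonds change, the electronic energy at B3LYP-D3(BJ)/def2-SVP in the gas phase lies 5.8 kcal/mol below the complex of the two partners; C4-C1 measures 1.80 Å (bond order 0.82), N9-C8 measures 1.82 Å (0.79).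

At 74% of that stretch the path is not yet at its end: the energy there lies 37.7 kcal/mol above the minimum at the product end of the path. For the whole step the calculation has a reaction energy of -43.5 kcal/mol in electronic energy between the minima at the two ends of the path at B3LYP-D3(BJ)/def2-SVP in the gas phase.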